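The step `CC(C)(C)O[CH2:7][C:1][N:6](C)C>>CC(C)(C)O/[CH:7]=[CH:1]\[N:6](C)C` turns on two bonds: H7-C1 forms and H7-C7 breaks. The step drawn here, read from left to right, is a 1,2-shift of hydrogen in a singlet carbene. In the drawn reactant, C1 is bonded to N6 of the dimethylamino group and to C7, and it carries no hydrogen. C7 holds the oxygen of the tert-butoxy group, H7 and one further hydrogen. In the drawn product, C1 holds the former H7, N6 and C7, while C7 keeps the oxygen and one hydrogen. C7-C1 rises to a double bond. The saddle point for this transfer and the minima on both sides were optimised at B3LYP-D3(BJ)/def2-SVP, and every other level here is a single point on those geometries. How high is the barrier to carrying H7 across to C1? How far does that number differ from level to level? What reaction energy comes with the step?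

What follows is electronic energy at B3LYP-D3(BJ)/def2-SVP in the gas phase, with each barrier counted from the reactant at its lowest located minimum, wherever nothing else is named. For the hydrogen shift, the geometry's own level yields a barrier of 22.2 kcal/mol at B3LYP-D3(BJ)/def2-SVP in the gas phase, in electronic energy, above the reactant at its lowest located minimum. A single point with a second basis set gives a barrier of 23.5 kcal/mol at B3LYP-D3(BJ)/def2-TZVP//B3LYP-D3(BJ)/def2-SVP in the gas phase, in electronic energy, above the reactant at its lowest located minimum. A different functional brings a barrier of 22.4 kcal/mol at ωB97X-D/def2-SVP//B3LYP-D3(BJ)/def2-SVP in the gas phase, in electronic energy, above the reactant at its lowest located minimum. Next comes a barrier of 24.0 kcal/mol at ωB97M-V/def2-TZVP//B3LYP-D3(BJ)/def2-SVP in the gas phase, in electronic energy, above the reactant at its lowest located minimum. The remaining level returns a barrier of 25.4 kcal/mol at M06-2X/6-31G(d)//B3LYP-D3(BJ)/def2-SVP in the gas phase, in electronic energy, above the reactant at its lowest located minimum.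

Now the reaction energies, in the same order of levels. The geometry's own level places the step at a reaction energy of -34.0 kcal/mol at B3LYP-D3(BJ)/def2-SVP in the gas phase, in electronic energy, between the reactant and the product, each at its lowest located minimum. The second basis set brings a reaction energy of -32.8 kcal/mol at B3LYP-D3(BJ)/def2-TZVP//B3LYP-D3(BJ)/def2-SVP in the gas phase, in electronic energy, between the reactant and the product, each at its lowest located minimum. The next two levels give a reaction energy of -33.1 kcal/mol at ωB97X-D/def2-SVP//B3LYP-D3(BJ)/def2-SVP in the gas phase, in electronic energy, between the reactant and the product, each at its lowest located minimum and a reaction energy of -30.5 kcal/mol at ωB97M-V/def2-TZVP//B3LYP-D3(BJ)/def2-SVP in the gas phase, in electronic energy, between the reactant and the product, each at its lowest located minimum. The remaining level returns a reaction energy of -32.2 kcal/mol at M06-2X/6-31G(d)//B3LYP-D3(BJ)/def2-SVP in the gas phase, in electronic energy, between the reactant and the product, each at its lowest located minimum.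

The barrier shifts come in that order too. In electronic energy in the gas phase, the change from B3LYP-D3(BJ)/def2-SVP to B3LYP-D3(BJ)/def2-TZVP//B3LYP-D3(BJ)/def2-SVP raises the barrier, counted from the reactant at its lowest located minimum, by 1.3 kcal/mol. Turning to the next level, in electronic energy in the gas phase, the change from B3LYP-D3(BJ)/def2-SVP to ωB97X-D/def2-SVP//B3LYP-D3(BJ)/def2-SVP moves the barrier, counted from the reactant at its lowest located minimum, by 0.2 kcal/mol: the two values count as about the same. For the level behind it, in electronic energy in the gas phase, the change from B3LYP-D3(BJ)/def2-SVP to ωB97M-V/def2-TZVP//B3LYP-D3(BJ)/def2-SVP raises the barrier, counted from the reactant at its lowest located minimum, by 1.8 kcal/mol. Finally, in electronic energy in the gas phase, the change from B3LYP-D3(BJ)/def2-SVP to M06-2X/6-31G(d)//B3LYP-D3(BJ)/def2-SVP raises the barrier, counted from the reactant at its lowest located minimum, by 3.2 kcal/mol.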